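The step is drawn as `C[C@H:2]1[C:9](=[O:6])[CH2:3][CH:8]=[C:5]1c1ccc(Br)cc1>>C/[CH:2]=[C:5](/c1ccc(Br)cc1)[CH:8]=[CH2:3].[C-:9]#[O+:6]`. The reactant is a five-membered ring with the carbonyl carbon C9 between two different neighbours. On one side stands C2, which carries a methyl group and one hydrogen and is a stereocentre as drawn. On the other side stands C3, a methylene. Next to C2 lies C5, which carries a phenyl ring with a bromine para to the ring bond. C5 and C8 share the one ring double bond, and C8 in turn is joined to C3, which closes the ring.

Two bonds must break, C2-C9 and C3-C9, and both are bonds to the carbonyl carbon. C9 leaves with O6 as carbon monoxide, and the five-membered ring is gone. In the remaining chain, C2-C5 rises to a double bond, C8-C3 rises to a double bond, and C5-C8 drops to a single bond, while in the departing carbon monoxide C9-O6 rises to a triple bond. The step drawn here, read from left to right, is a cheletropic loss of carbon monoxide from a cyclic ketone to a diene.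

The saddle point and the minima on both sides of it were optimised at B3LYP-D3(BJ)/def2-SVP, and each other level discussed here is a single point on those geometries. What does going from that level to each of the others do to the barrier? What are the barriers themselves at these levels? And what are the reaction energies?

What follows is electronic energy at B3LYP-D3(BJ)/def2-SVP in the gas phase wherever nothing else is named, with each barrier counted from the reactant at its lowest located minimum. The levels are taken here one functional after another, and within one functional one basis set after another. To begin with, set against B3LYP-D3(BJ)/def2-SVP, B3LYP/6-31G(d)//B3LYP-D3(BJ)/def2-SVP lowers the barrier, counted from the reactant at its lowest located minimum, by 1.1 kcal/mol, both in electronic energy in the gas phase. For the next level, set against B3LYP-D3(BJ)/def2-SVP, B3LYP-D3(BJ)/def2-TZVP//B3LYP-D3(BJ)/def2-SVP lowers the barrier, counted from the reactant at its lowest located minimum, by 4.0 kcal/mol, both in electronic energy in the gas phase. Turning to a second functional, set against B3LYP-D3(BJ)/def2-SVP, M06-2X/6-31G(d)//B3LYP-D3(BJ)/def2-SVP raises the barrier, counted from the reactant at its lowest located minimum, by 2.1 kcal/mol, both in electronic energy in the gas phase. With a third, set against B3LYP-D3(BJ)/def2-SVP, PBE0-D3(BJ)/def2-SVP//B3LYP-D3(BJ)/def2-SVP raises the barrier, counted from the reactant at its lowest located minimum, by 7.1 kcal/mol, both in electronic energy in the gas phase. For the fifth level in the series, set against B3LYP-D3(BJ)/def2-SVP, ωB97X-D/def2-TZVP//B3LYP-D3(BJ)/def2-SVP raises the barrier, counted from the reactant at its lowest located minimum, by 4.7 kcal/mol, both in electronic energy in the gas phase.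

As for the barriers themselves, taken in the same sequence for this one saddle point, the barrier in electronic energy above the reactant at its lowest located minimum in the gas phase, always with the saddle point and the minima on both sides as optimised at B3LYP-D3(BJ)/def2-SVP, comes to 56.9 kcal/mol at B3LYP-D3(BJ)/def2-SVP, 55.8 kcal/mol at B3LYP/6-31G(d), 52.9 kcal/mol at B3LYP-D3(BJ)/def2-TZVP, 59.0 kcal/mol at M06-2X/6-31G(d), 64.0 kcal/mol at PBE0-D3(BJ)/def2-SVP and 61.7 kcal/mol at ωB97X-D/def2-TZVP.

Now the reaction energies, in the same sequence. The separation of the ketone into the diene and carbon monoxide carries a reaction energy in electronic energy between the separate, relaxed molecules of the two sides at B3LYP-D3(BJ)/def2-SVP in the gas phase that comes to 31.6 kcal/mol. Beside it stands a reaction energy in electronic energy between the separate, relaxed molecules of the two sides at B3LYP/6-31G(d)//B3LYP-D3(BJ)/def2-SVP in the gas phase that comes to 27.2 kcal/mol. Next comes a reaction energy in electronic energy between the separate, relaxed molecules of the two sides at B3LYP-D3(BJ)/def2-TZVP//B3LYP-D3(BJ)/def2-SVP in the gas phase that comes to 24.9 kcal/mol. The second functional brings a reaction energy in electronic energy between the separate, relaxed molecules of the two sides at M06-2X/6-31G(d)//B3LYP-D3(BJ)/def2-SVP in the gas phase that comes to 30.3 kcal/mol. The third brings a reaction energy in electronic energy between the separate, relaxed molecules of the two sides at PBE0-D3(BJ)/def2-SVP//B3LYP-D3(BJ)/def2-SVP in the gas phase that comes to 41.5 kcal/mol. The series closes with a reaction energy in electronic energy between the separate, relaxed molecules of the two sides at ωB97X-D/def2-TZVP//B3LYP-D3(BJ)/def2-SVP in the gas phase that comes to 29.4 kcal/mol.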